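`C/[CH:2]=[N+:3](/C)[O-:7].O=C1OC[CH:6]=[CH:4]1`

What does a cyclopropyl group on C2, in place of a methyl group, do to the barrier of this nitrone cycloaddition to a lactone alkene? The methyl member is drawn as `C/[CH:2]=[N+:3](/C)[O-:7].O=C1OC[CH:6]=[CH:4]1>>C[C@H:2]1[N:3](C)[O:7][C@@H:4]2C(=O)OC[C@H:6]12` and the cyclopropyl member as `C/[N+:3]([O-:7])=[CH:2]/C1CC1.O=C1OC[CH:6]=[CH:4]1>>C[N:3]1[O:7][C@@H:4]2C(=O)OC[C@@H:6]2[C@H:2]1C1CC1`. In both, C2 carries one hydrogen, the varied group and a double bond to N3; N3 also carries a methyl group and O7. In the alkene, C4 stands next to the lactone carbonyl and C6 next to the ring methylene. The varied group thus sits directly on C2, an atom that gains a bond. C2-C6 forms, O7-C4 forms, and a five-membered ring closes. C2-N3 drops to a single bond, and C6-C4 drops to a single bond.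

The forecaster reasoned that a cyclopropyl ring would be the stronger donor of the two groups. Its bent ring bonds should raise the occupied orbital of the dipole. That should narrow the orbital gap to the alkene and lower the barrier. The forecaster argued that the ring would also stabilise the positive or radical-like character at C2. The forecaster expected a cost from the larger group near the lactone ring. It judged that the electronic benefit would outweigh this cost. The forecaster concluded that the cyclopropyl member would have the lower barrier, and it guessed a size for the gap.

The setting, unless another is named: electronic energy, ωB97M-V/def2-TZVP//B3LYP-D3(BJ)/def2-SVP, the gas phase, with a barrier measured from the separated molecules. On the direction of the effect, the blind forecast that the cyclopropyl member would have the lower barrier holds: the barrier in electronic energy above the separated molecules at ωB97M-V/def2-TZVP//B3LYP-D3(BJ)/def2-SVP in the gas phase for the cyclopropyl member, 14.3 kcal/mol, is lower than that for the methyl member, 15.6 kcal/mol. As for its size, the blind forecast of 1.2 kcal/mol for the gap by which the cyclopropyl member would lie below the other, both barriers taken in electronic energy above the separated molecules at ωB97M-V/def2-TZVP//B3LYP-D3(BJ)/def2-SVP in the gas phase, came out 0.1 kcal/mol too small, which counts as a hit. For the exchange on C2, the barrier in electronic energy above the separated molecules at ωB97M-V/def2-TZVP//B3LYP-D3(BJ)/def2-SVP in the gas phase of the cyclopropyl member lies 1.3 kcal/mol below that of the methyl member.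

Next come the transition states. Both members have an endo transition state, with the rest of the alkene's ring on the side of N3. The group under study stands on C2. The bond to ask about is C2-C6, set beside O7-C4. For how far each bond has come, by bond order is meant the Wiberg bond order in the IAO basis, at B3LYP-D3(BJ)/def2-SVP. Reading the two forming bonds against each other, at the transition state of the methyl member, C2-C6 is further along than O7-C4. For the same pair in the other member, at the transition state of the cyclopropyl member, O7-C4 is less advanced than C2-C6. On the place of the saddle point along the path, the transition state is central in both members. Across the members, the two members are about the same in the mean share of their change in bond order that the two forming bonds have made, the share of its change in bond order that C2-C6 has made, the share of its change in bond order that O7-C4 has made and the synchronicity, all at the transition state.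

At the end of the step the new ring stands closed, and the reaction energy in electronic energy between the separate, relaxed molecules of the two sides at ωB97M-V/def2-TZVP//B3LYP-D3(BJ)/def2-SVP in the gas phase for the methyl member, -25.1 kcal/mol, is higher than that for the cyclopropyl member, -26.8 kcal/mol. Finally, the barrier in electronic energy above the separated molecules at B3LYP-D3(BJ)/def2-SVP in the gas phase for the methyl member, 8.3 kcal/mol, and that for the cyclopropyl member, 7.8 kcal/mol, are about the same.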